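`CCO[C:6]1=[C:10](Cl)[C:2](=[O:5])[C:7](=[O:8])[O:3]1>>CCO[C:6]([C:10](Cl)=[C:2]=[O:5])=[O:3].[C-:7]#[O+:8]`

`CC(=O)c1ccc([C:6]2=[C:10](Cl)[C:2](=[O:5])[C:7](=[O:8])[O:3]2)cc1>>CC(=O)c1ccc([C:6]([C:10](Cl)=[C:2]=[O:5])=[O:3])cc1.[C-:7]#[O+:8]`

The two reactions drawn here belong to one class: read from left to right, each is a loss of carbon monoxide from a furan-2,3-dione to an alpha-oxoketene.

The single change between the two structures is the group on C6. The ethoxy member carries an ethoxy group there, bonded to C6 through its oxygen atom; the 4-acetylphenyl member carries a benzene ring, bonded to C6 through a ring carbon and bearing an acetyl group at the para position. Each reactant is a five-membered ring of four carbons and one oxygen. In both, O3 links C6 to C7, C6 is double-bonded to C10, C10 bears a chlorine atom and is bonded to C2, and C2 and C7 are adjacent carbonyl carbons, with O5 on C2 and O8 on C7. Two bonds break, O3-C7 and C7-C2, and no bond forms between atoms that were unbonded. The ring opens, and C7 and O8 depart as carbon monoxide. In the open chain, O3-C6 rises to a double bond, C10-C6 drops to a single bond, and C2-C10 rises to a double bond; in the departing carbon monoxide, C7-O8 rises to a triple bond. The varied group stands on neither breaking bond: C6 is directly bonded to O3, one end of O3-C7, and C6 is itself an end of O3-C6 and C10-C6. In the alpha-oxoketene product, C6 belongs to an ester group in the ethoxy member and to an aryl ketone in the 4-acetylphenyl member.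

All barriers here are electronic energies from one level, B3LYP-D3(BJ)/def2-SVP; one set of geometries, from the gas phase, serves both media; gaps of 1.0 kcal/mol or less are left uncalled; either member's barrier starts from the reactant at its lowest located minimum.

For the ethoxy member the barrier in the gas phase is 20.8 kcal/mol, for the 4-acetylphenyl member it is 35.0 kcal/mol, a gap of 14.2 kcal/mol with the ethoxy member as the lower.

In a conductor-like polarizable continuum model of toluene the barrier is 23.0 kcal/mol for the ethoxy member and 36.5 kcal/mol for the 4-acetylphenyl member, a gap of 13.5 kcal/mol with the ethoxy member as the lower.

The change from the gas phase to the conductor-like model of toluene moves the ethoxy member's barrier by +2.2 kcal/mol and the 4-acetylphenyl member's by +1.5 kcal/mol; with its sign, as the 4-acetylphenyl member's barrier less the ethoxy member's, the gap reads +14.2 kcal/mol and then +13.5 kcal/mol: a move of 0.7 kcal/mol.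

Over 345 counted pairs, made of 238 reactions of this class, a barrier's move has a median size of 1.6 kcal/mol, a gap's move one of 0.2 kcal/mol, and eight of ten gaps move by no more than 0.5 kcal/mol; 196 of the pairs have a gap that is called in the gas phase: in the conductor-like model of toluene the order is kept in 185 of these, turned round in none and too close to call in 11; the count holds this pair too.

Where a further pair of the class comes in, the gap in the gas phase stands for the gap in the conductor-like model of toluene, give or take 0.5 kcal/mol in eight cases of ten; against a gap's 0.2 kcal/mol, a barrier's own median move is 1.6 kcal/mol: twice as much or more; these numbers leave aside how near the continuum model comes to the truth.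

This pair's gap moves by 0.7 kcal/mol, beyond the 0.5 kcal/mol that eight of ten keep; the ethoxy member has the lower barrier in the gas phase and in the conductor-like model of toluene alike: the order holds.

How often such an estimate holds was counted on some computed cases of the class; for further cases it may hold less often.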